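Read from left to right, `C[c:6]1[n:2][n:8](-c2cccc([N+](=O)[O-])c2)[c:5](=O)[o:3]1>>C[C:6]#[N+:2][N-:8]c1cccc([N+](=O)[O-])c1.O=[C:5]=[O:3]` has two bonds to break, C6-O3 and N8-C5, and none to make. The reactant is a five-membered ring carrying a methyl group and a nitrophenyl group. Both bonds to be broken belong to that ring. C5 and O3 depart as carbon dioxide, in which C5-O3 rises to a double bond. In the other product, C6 and N2 are drawn with a triple bond, N2 has a formal positive charge and N8 a formal negative charge, and N8 still holds the nitrophenyl group.

As drawn, from left to right, this step is a loss of carbon dioxide from a 1,3,4-oxadiazol-2(3H)-one to a nitrile imine.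

Three things stay open: how high the barrier stands, from which point it is counted, and how its value moves with the level of theory.

What does it cost to reach the saddle point between these two ends? An answer needs a convention: unless something else is named, an energy here is an electronic energy at ωB97M-V/def2-TZVP on geometries from B3LYP-D3(BJ)/def2-SVP in the gas phase, and a barrier is counted from the reactant at its lowest located minimum. For this step the calculation arrives at a barrier in electronic energy above the reactant at its lowest located minimum at ωB97M-V/def2-TZVP//B3LYP-D3(BJ)/def2-SVP in the gas phase that comes to 58.5 kcal/mol.

From where is that counted? There is one reactant here and no second partner, which leaves no complex to weigh against separated molecules. The path has a minimum of its own at its reactant end, though, and that minimum can serve as a starting point too. Taking it as the zero yields a barrier in electronic energy above the minimum at the reactant end of the path at ωB97M-V/def2-TZVP//B3LYP-D3(BJ)/def2-SVP in the gas phase that comes to 58.5 kcal/mol.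

How much of the number belongs to the level of theory? Now the same geometries go through other levels. The barrier in electronic energy above the reactant at its lowest located minimum in the gas phase, always with the saddle point and the minima on both sides as optimised at B3LYP-D3(BJ)/def2-SVP, comes to 53.0 kcal/mol at B3LYP-D3(BJ)/def2-SVP, 54.0 kcal/mol at B3LYP/6-31G(d), 58.0 kcal/mol at M06-2X/def2-TZVP, 58.0 kcal/mol at ωB97X-D/def2-TZVP and 58.5 kcal/mol at ωB97M-V/def2-TZVP.

What does each level do to the barrier, set beside the level on which the geometries were optimised? In the first comparison, set against B3LYP-D3(BJ)/def2-SVP, B3LYP/6-31G(d)//B3LYP-D3(BJ)/def2-SVP moves the barrier, counted from the reactant at its lowest located minimum, by 1.0 kcal/mol, which counts as about the same, both in electronic energy in the gas phase. In the second, set against B3LYP-D3(BJ)/def2-SVP, M06-2X/def2-TZVP//B3LYP-D3(BJ)/def2-SVP raises the barrier, counted from the reactant at its lowest located minimum, by 5.0 kcal/mol, both in electronic energy in the gas phase. In the third, set against B3LYP-D3(BJ)/def2-SVP, ωB97X-D/def2-TZVP//B3LYP-D3(BJ)/def2-SVP raises the barrier, counted from the reactant at its lowest located minimum, by 5.0 kcal/mol, both in electronic energy in the gas phase.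

Where does the step lead, once carbon dioxide has gone? The step shows a 36.2 kcal/mol reaction energy in electronic energy between the minima at the two ends of the path at B3LYP-D3(BJ)/def2-SVP in the gas phase. The path ends on a 41.5 kcal/mol reaction energy in electronic energy between the minima at the two ends of the path at ωB97M-V/def2-TZVP//B3LYP-D3(BJ)/def2-SVP in the gas phase.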